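How high is the barrier for `CO[CH:3]=[C:2]=O.FC(F)(F)C=[C:5]=[O:4]>>CO[C@H:3]1[C:2](=O)[O:4]/[C:5]1=C\C(F)(F)F`, and how far does that barrier differ from one setting to another?

Two bonds have to be made here, C3-C5 and C2-O4. None has to be broken outright: C3-C2 drops to a single bond, and C5-O4 drops to a single bond. Let us read that off the drawing, one partner at a time. The left-hand molecule is methoxyketene. C3 carries the methoxy group and one hydrogen and is doubly bonded to C2. C2 is the central ketene carbon, with a double bond to its own oxygen as well. The right-hand molecule is a ketene too: O4 is doubly bonded to C5, and C5 is doubly bonded to the carbon that carries the trifluoromethyl group and one hydrogen.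

Now join the two partners. C3 bonds to C5, and C2 bonds to O4. Walk round the product: C3, C2, O4, C5, and back to C3. That is a four-membered ring of three carbons and one oxygen. C2 keeps its oxygen outside the ring as a carbonyl group, and with O4 beside it this makes the ring a lactone. C5 keeps its double bond to the carbon with the trifluoromethyl group, and that double bond now stands outside the ring. C3 keeps the methoxy group and its hydrogen, and with C2 and C5 as its other two neighbours it becomes a stereocentre. The drawing holds no formal charge on either side. Both new bonds belong to one step, so the question of height concerns one saddle point.

Each number in a solvent rests on single points at the gas-phase geometries, in electronic energy at B3LYP-D3(BJ)/def2-SVP, and is set against the gas phase; the barrier is counted from the complex of the two partners; up to 0.5 kcal/mol counts as about the same. For this step the calculation finds a barrier of 17.6 kcal/mol in the gas phase. Acetonitrile lowers the barrier by 6.3 kcal/mol in the conductor-like model and lowers it by 7.1 kcal/mol in SMD. Toluene lowers the barrier by 3.4 kcal/mol in the conductor-like model and lowers it by 3.6 kcal/mol in SMD. In the conductor-like model the barrier comes out 2.9 kcal/mol lower in acetonitrile than in toluene. Charges are IAO charges. The labelled atoms as drawn are C3 and C2 of methoxyketene and C5 and O4 of the trifluoromethyl ketene; at them C3-C5 and C2-O4 form, C3-C2 drops to a single bond and C5-O4 drops to a single bond. Signs aside, the labelled atoms bear about as much charge at the transition state as at the reactant end of the path: within 0.10 e. Take the 8,461 steps computed alike whose labelled atoms bear about as much charge, signs aside, at the transition state, within 0.10 e: in every 100 of them acetonitrile in the conductor-like model lowers the barrier in 54, leaves it about the same in 33 and raises it in 13; this step is among the 54 with the lower barrier; in SMD acetonitrile lowers this step's barrier.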